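The bonds to be made in `C/[N:7]=[N+:1](\C)[N-:6]c1cc(F)cc(F)c1.C[C:9]#[CH:3]>>C[N:7]1[N:1](C)[N:6](c2cc(F)cc(F)c2)[CH:3]=[C:9]1C` are N7-C9 and N6-C3, and as drawn no bond has to be broken outright. The two partners are `C/N=[N+](\C)[N-]c1cc(F)cc(F)c1` and propyne, `C#CC`, and the single product is `CC1=CN(c2cc(F)cc(F)c2)N(C)N1C`.

The step drawn here, read from left to right, is a 1,3-dipolar cycloaddition of an azimine to an alkyne.

The azimine is an open chain of three nitrogen atoms, N7, N1 and N6. N7 carries a methyl group and is doubly bonded to N1. N1 carries the formal positive charge and a second methyl group. N6 carries the formal negative charge and an aryl group, a phenyl ring with fluorine at both positions meta to N6 and hydrogen at both ortho positions and at the para position. The alkyne brings two reacting carbon atoms: C9 carries a methyl group and C3 carries a hydrogen atom.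

The drawn connectivity pairs these ends in one way. N7, the methyl-bearing end of the chain, gains a new bond to C9, the methyl-bearing carbon of the alkyne. N6, the aryl-bearing end, gains a new bond to C3, the hydrogen-bearing carbon. N7-N1 drops to a single bond. C9-C3, a triple bond in the alkyne, stands as a double bond in the product. N1-N6 is drawn as a single bond on both sides of the arrow. The formal charges on N1 and N6 are gone in the product, where each of the three nitrogen atoms has three single bonds.

A ring closes through N7, N1, N6, C3 and C9, and every group stays on its atom. In that ring the methyl groups on N7 and N1 stand on neighbouring atoms, as do the methyl groups on N7 and C9, and the aryl group on N6 stands next to the hydrogen-bearing C3. The drawings fix this connectivity and leave open how far N7-C9 and N6-C3 have come at the saddle point. There the reacting atoms form a ring of five atoms.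

A bond's progress is the share made of its change in Wiberg bond order from end to end of the path; the energies, electronic, in the gas phase, at B3LYP-D3(BJ)/def2-SVP, count from the complex of the two partners. The barrier comes to 18.8 kcal/mol, the reaction energy to -51.3 kcal/mol. At the saddle point N7-C9 measures 2.21 Å (bond order 0.31) and N6-C3 measures 2.12 Å (bond order 0.34). The 158 steps of its class, computed alike, have a median of 30% for how far the two forming bonds have come at the saddle point, and eight of ten lie between 28% and 32%; here it is 31% on the mean: this step lies at the upper edge of that span, within a point of its end. Of these steps the half with a reaction energy of -51.5 kcal/mol or under has its saddle points at a median of 29%, the other half at 30%: within a point of each other: in this class the two halves do not part; this step is of the less downhill half. Beside two other classes computed alike, from the most downhill on, each with its median reaction energy and the median of how far the bonds have come at its saddle points: this step's class, 158 steps: -51.5 kcal/mol, 30%; a rearrangement of an isocyanide to a nitrile, 195 steps: -19.3 kcal/mol, 61%; a retro-Diels-Alder loss of an alkyne from a 7-oxanorbornadiene to a furan, 90 steps: +11.2 kcal/mol, 60%. In this step's class the bonds have come within 2 points of the class's median in eight of ten or more of the steps: so much to allow for on a next step of the class.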